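At the reactant end of the path no bond has started to change. The step as drawn is `COC(=O)[C:10]1=[C:9](c2cccc(OC)c2)[O:8][C:5](=[O:1])[C:7]1=[O:2]>>COC(=O)[C:10]([C:9](c1cccc(OC)c1)=[O:8])=[C:7]=[O:2].[C-:5]#[O+:1]`.

The step drawn here, read from left to right, is a loss of carbon monoxide from a furan-2,3-dione to an alpha-oxoketene.

What is the molecule at this end? It is `COC(=O)[C:10]1=[C:9](c2cccc(OC)c2)[O:8][C:5](=[O:1])[C:7]1=[O:2]`, a five-membered ring of four carbons and one oxygen. Going round it, C10 is joined by a double bond to C9, C9 to the ring oxygen O8, O8 to C5, C5 to C7, and C7 back to C10. C5 carries the carbonyl oxygen O1 and C7 the carbonyl oxygen O2. The two carbonyl carbons are directly bonded to each other, and C5 stands between the ring oxygen and C7.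

What does the ring bear at the reacting atoms? C9 carries a phenyl ring with a methoxy group in the meta position. C10 carries a methyl ester group. O8 has no substituent, and neither C5 nor C7 has any group beyond its carbonyl oxygen. The aryl group therefore sits next to O8, and the ester group sits next to C7.

Which bonds break? Two do: O8-C5 and C5-C7. Both belong to C5, which leaves the ring with O1 as its one remaining partner. The ring is open once they have gone, and no bond forms between atoms that were apart at the start.

What becomes of the bonds that remain? O8-C9 rises to a double bond, which makes C9 a ketone carbon still bearing its aryl group. C10-C9 drops to a single bond. C7-C10 rises to a double bond, and the atoms C10, C7 and O2 then make up the ketene unit. C5-O1 goes from the double bond of the ring carbonyl to the triple bond of the departing molecule, drawn with a negative formal charge on C5 and a positive one on O1.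

What stands at the product end? There are two molecules. One is `[C-]#[O+]`. The other is the open chain `COC(=O)[C:10]([C:9](c1cccc(OC)c1)=[O:8])=[C:7]=[O:2]`, in which C10 carries the ester group, the aroyl group and the ketene unit.

A bond's progress is the share made of its change in Wiberg bond order from end to end of the path; the energies, electronic, in the gas phase, at B3LYP-D3(BJ)/def2-SVP, count from the minimum at the reactant end of the path. This step's barrier is 31.4 kcal/mol and its reaction energy +18.9 kcal/mol. At the saddle point O8-C5 measures 2.07 Å (bond order 0.24) and C5-C7 measures 2.08 Å (bond order 0.36).

68%: so far, on the mean, the two breaking bonds have come at the saddle point; over 158 steps of the class, computed alike, the median is 69%, and the middle eight tenths run from 65% to 74%: this step lies inside that span. Halved at the median of their reaction energies, +18.8 kcal/mol, these steps show a median of 67% at the saddle points of the less uphill half and of 72% in the other half: in this class the bonds have come less far at the saddle points of the less uphill steps; this step is of the more uphill half. Beside two other classes computed alike, from the most downhill on, each with its median reaction energy and the median of how far the bonds have come at its saddle points: 273 steps of the kind a 1,3-dipolar cycloaddition of a nitrile imine to an alkene: -56.0 kcal/mol, 23%; 54 steps of the kind a ring closure of an alpha-diazoimine to a 1,2,3-triazole: -22.4 kcal/mol, 20%; this step's own class, 158 steps: +18.8 kcal/mol, 69%.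

Of every 100 steps of this step's class 78 have the bond in O8-C5's place further along at the saddle point, 0 the one in C5-C7's place, and in 22 the two are level or no call can be made; in this step O8-C5 is the further along. Within 5 points of the median of this step's class: there lie eight of ten or more of its steps, and so much a next step of the class has to allow for; less far the less uphill that next step is. B3LYP-D3(BJ)/def2-SVP puts this step's reaction energy too high: on the same geometries ωB97M-V/def2-TZVP gives +9.8 kcal/mol. At ωB97M-V/def2-TZVP the median reaction energy for this step's class would be about +12 kcal/mol in place of +18.8 kcal/mol.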